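`COC(=O)C[N:8]=[N+:5]=[N-:2].C1COC([C:7]#[CH:4])O1`

The two cycloadditions differ in one group, the substituent on C7 of the terminal alkyne. In one member C7 carries a 1,3-dioxolan-2-yl ring, in the other a (methoxycarbonyl)methyl chain; the azide is the same in both. The 1,3-dioxolan-2-yl member is drawn as `COC(=O)C[N:8]=[N+:5]=[N-:2].C1COC([C:7]#[CH:4])O1>>COC(=O)C[n:8]1[n:5][n:2][c:7](C2OCCO2)[cH:4]1`, the (methoxycarbonyl)methyl member as `COC(=O)C[N:8]=[N+:5]=[N-:2].COC(=O)C[C:7]#[CH:4]>>COC(=O)C[n:8]1[n:5][n:2][c:7](CC(=O)OC)[cH:4]1`. The azide chain runs N8, N5, N2, and N8 bears the methylene of the methyl ester group. On the alkyne, C4 bears hydrogen and C7 bears the varied group. Two bonds form, N8-C4 and N2-C7, and they close a five-membered ring of N8, N5, N2, C7 and C4. The varied group therefore stands directly on an atom that gains a bond.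

Two matters are open. What does the exchange on C7 do to the barrier? And does N2-C7, the new bond at that carbon, stand differently at the transition state from N8-C4, the new bond at the other end of the alkyne?

Unless something else is named, an energy here is an electronic energy at ωB97M-V/def2-TZVP on geometries from B3LYP-D3(BJ)/def2-SVP in the gas phase and a barrier is counted from the complex of the two partners. Set side by side in the calculation, going from the (methoxycarbonyl)methyl member to the 1,3-dioxolan-2-yl member lowers the barrier in electronic energy above the complex of the two partners at ωB97M-V/def2-TZVP//B3LYP-D3(BJ)/def2-SVP in the gas phase by 2.0 kcal/mol, from 25.1 kcal/mol to 23.1 kcal/mol.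

The transition states come next. The bond to look at is N2-C7, formed at the carbon that carries the varied group, and beside it stands N8-C4, formed at the carbon that carries hydrogen. In the optimised geometry, N8-C4 at the transition state of the 1,3-dioxolan-2-yl member, 2.19 Å, and N2-C7, 2.19 Å, are about the same. The bond orders are of Wiberg's kind, in the IAO basis, at B3LYP-D3(BJ)/def2-SVP. How far has each new bond come within a member? At the transition state of the 1,3-dioxolan-2-yl member, N8-C4 and N2-C7 are about equally far along, and at the transition state of the (methoxycarbonyl)methyl member, N8-C4 and N2-C7 are about equally far along. Across the pair, the two members are about the same in the N8-C4 distance, the N2-C7 distance, the mean share of their change in bond order that the two forming bonds have made and the synchronicity, all at the transition state. Where on the path does each saddle point lie? The transition state is early in both members.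

The step ends in the five-membered ring drawn above, and the energy of that end is the remaining comparison: the reaction energy in electronic energy between the minima at the two ends of the path at ωB97M-V/def2-TZVP//B3LYP-D3(BJ)/def2-SVP in the gas phase for the 1,3-dioxolan-2-yl member, -71.9 kcal/mol, is lower than that for the (methoxycarbonyl)methyl member, -70.0 kcal/mol.

The barriers can also be read at the level used for the geometries themselves. The 1,3-dioxolan-2-yl member has a 20.8 kcal/mol barrier in electronic energy above the complex of the two partners at B3LYP-D3(BJ)/def2-SVP in the gas phase for the 1,3-dioxolan-2-yl member. The (methoxycarbonyl)methyl member has a 23.2 kcal/mol barrier in electronic energy above the complex of the two partners at B3LYP-D3(BJ)/def2-SVP in the gas phase for the (methoxycarbonyl)methyl member.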